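In `[NH:5]=[CH2:9].C/C(O)=[N:7]\[CH:2]=O>>C/C(O)=[N:7]/[CH2:9][NH:5][CH:2]=O`, C9-N7 and N5-C2 have to be made and C2-N7 has to be broken. A class means here the same pattern of bonds that form, break or change their order, between the same elements; its members are steps of two public data sets, computed anew. C9-N5 drops to a single bond in the same step. Two molecules go in. `[CH2:9]=[NH:5]` is methanimine: C9 carries two hydrogens, N5 carries one, and a double bond joins them, with nothing else on either atom. `C/C(O)=[N:7]\[CH:2]=O` is an open chain built around N7. N7 has a double bond to a carbon carrying a methyl group and a hydroxyl group, and a single bond to C2. C2 is a formyl carbon: it carries one hydrogen and a doubly bonded oxygen. So N7 bears no hydrogen, and both its neighbours are carbons. Note for later: the carbon-nitrogen double bond at N7 is a spectator as drawn; it stands on both sides of the arrow, and so do the methyl and the hydroxyl group. The carbonyl oxygen stays on C2 as well. No hydrogen changes atom anywhere: C9 keeps two, N5 keeps one, C2 keeps one. Pair the atoms up: C9 of the imine goes to N7, N5 of the imine goes to C2, so each end of the old double bond picks up one end of the old C2-N7 bond. At the saddle point C9, N7, C2 and N5 are the reacting atoms, and they form a ring of four atoms. What is new in `C/C(O)=[N:7]/[CH2:9][NH:5][CH:2]=O`: C9 is now a methylene between N7 and N5, and N5 carries the formyl carbon C2 beside its hydrogen. Both barriers are electronic energies in the gas phase, counted from the separated molecules, on geometries from B3LYP-D3(BJ)/def2-SVP. Between B3LYP/def2-SVP and B3LYP-D3(BJ)/def2-SVP this step's barrier moves by -4.5 kcal/mol: from 41.9 kcal/mol to 37.4 kcal/mol. Eight of ten of the 106 steps of its class computed alike show a move between -8.1 kcal/mol and -5.1 kcal/mol, with a median of -6.7 kcal/mol: this step lies over the upper end of that span. A next step of this class computed alike: its barrier at B3LYP/def2-SVP plus the class's median, give or take 1.6 kcal/mol, is what to expect at B3LYP-D3(BJ)/def2-SVP: it held in eight of ten or more of these steps. For this step the sum did not come within the allowance: 35.2 kcal/mol, 2.2 kcal/mol from its barrier at B3LYP-D3(BJ)/def2-SVP; with nothing added the two barriers lie 4.5 kcal/mol apart; this step is one of the 106 steps counted.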